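In `C1CC1[C:7]1=[CH:5][C@@H:2]2CC[C@H:8]1[C:9]2=[O:3]>>[O+:3]#[C-:9].C1CC1[C:7]1=[CH:8]CC[CH:2]=[CH:5]1`, the bonds C2-C9 and C8-C9 break, and C9 leaves with O3 as carbon monoxide. C2-C5 rises to a double bond, C7-C8 rises to a double bond, and C5-C7 drops to a single bond. C9-O3 gains triple-bond character. The cyclopropyl group stays on C7, and the remaining atoms of the ketone `O=C1[C@@H]2CC[C@H]1C=C2C1CC1` make up the six-membered ring of the product `C1=CC(C2CC2)=CCC1`. As drawn, from left to right, this step is a cheletropic loss of carbon monoxide from a cyclic ketone to a diene.

What remains open is the energy of the saddle point. How high is the barrier, how does its value change from one kind of energy to the next, and where does the count start? Energies are given in electronic energy at ωB97M-V/def2-TZVP//B3LYP-D3(BJ)/def2-SVP in the gas phase, unless something else is named, and a barrier is counted from the reactant at its lowest located minimum. On that convention, the step has a 38.0 kcal/mol barrier in electronic energy above the reactant at its lowest located minimum at ωB97M-V/def2-TZVP//B3LYP-D3(BJ)/def2-SVP in the gas phase.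

The series of energies begins with the vibrations of the molecule at rest. The same saddle point then shows a 35.6 kcal/mol barrier in electronic energy with zero-point energy above the reactant at its lowest located minimum at ωB97M-V/def2-TZVP//B3LYP-D3(BJ)/def2-SVP in the gas phase. The thermal terms come next. With them the step has a 36.0 kcal/mol barrier in enthalpy above the reactant at its lowest located minimum at ωB97M-V/def2-TZVP//B3LYP-D3(BJ)/def2-SVP in the gas phase. The following entry brings in temperature and the harmonic vibrations in full, and the calculation arrives at a 34.9 kcal/mol barrier in free energy (harmonic, 1 atm) above the reactant at its lowest located minimum at ωB97M-V/def2-TZVP//B3LYP-D3(BJ)/def2-SVP in the gas phase. A separate treatment of the low modes is the next change, and the step then shows a 35.1 kcal/mol barrier in free energy (low modes after Grimme, 1 atm) above the reactant at its lowest located minimum at ωB97M-V/def2-TZVP//B3LYP-D3(BJ)/def2-SVP in the gas phase.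

The standard state of a free energy for dissolved species is a fixed concentration of each species, whereas that of a gas is a fixed pressure. With the harmonic vibrations, this reference gives a 34.9 kcal/mol barrier in free energy (harmonic, 1 M) above the reactant at its lowest located minimum at ωB97M-V/def2-TZVP//B3LYP-D3(BJ)/def2-SVP in the gas phase. With the separate treatment of the low modes, the value is a 35.1 kcal/mol barrier in free energy (low modes after Grimme, 1 M) above the reactant at its lowest located minimum at ωB97M-V/def2-TZVP//B3LYP-D3(BJ)/def2-SVP in the gas phase.

The starting point is the remaining question. One molecule reacts here. On this question the step has a 38.0 kcal/mol barrier in electronic energy above the minimum at the reactant end of the path at ωB97M-V/def2-TZVP//B3LYP-D3(BJ)/def2-SVP in the gas phase.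

The path ends at carbon monoxide `[C-]#[O+]` and the diene `C1=CC(C2CC2)=CCC1`. For this end of the step, the calculation arrives at a 7.2 kcal/mol reaction energy in electronic energy between the minima at the two ends of the path at B3LYP-D3(BJ)/def2-SVP in the gas phase. Beside it stands a 5.6 kcal/mol reaction energy in electronic energy between the minima at the two ends of the path at ωB97M-V/def2-TZVP//B3LYP-D3(BJ)/def2-SVP in the gas phase.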